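A: Start from the drawing, `N/[CH:6]=[C:1](\N)[CH2:9][CH:2]=O`. C1 and C6 share a double bond, and each of them carries an amino group. C1 also holds the methylene C9, and C9 holds the aldehyde carbon C2.

B: And the product?

A: `N[CH:6]1[C:1](N)([CH:2]=O)[CH2:9]1`. A ring of three carbons, C6, C1 and C9. The aldehyde group now sits on C1, next to the amino group that was already there. C6 keeps its own amino group.

B: Then name the bonds. C9-C6 forms and closes the small ring. C1-C2 forms and puts the aldehyde on C1. C9-C2 breaks. C1-C6 drops to a single bond.

A: Yes. The aldehyde carbon moves from C9 to its neighbour C1, while C9 finds C6 on the other side of C1. The reacting atoms make a ring of four atoms at the transition state.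

B: My questions, then. Do the three bonds change as one, or in a sequence? Where on the path does the saddle point sit? And how high is it?

A: Two conventions are needed to walk the path. For the bonds, by bond order is meant the Wiberg bond order in the IAO basis. For the heights, energies are given in electronic energy at B3LYP-D3(BJ)/def2-SVP in the gas phase, unless something else is named, and a barrier is counted from the minimum at the reactant end of the path.

B: Fine. Take a point near the reactant side and look at where C2 stands between its old partner and its new one, and at the gap between C9 and C6.

A: In the calculation, 25% into the stretch of the path in which the bonds change, the electronic energy at B3LYP-D3(BJ)/def2-SVP in the gas phase stands at 58.0 kcal/mol above the minimum at the reactant end of the path; C9-C6 is 2.24 Å long (bond order 0.14), C1-C2 is 1.73 Å long (0.55), C9-C2 is 1.48 Å long (0.97).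

B: Where is the top of the path?

A: On that, the transition state lies at 45% of the stretch of the path in which the bonds change. The climb itself comes out as a barrier in electronic energy above the minimum at the reactant end of the path at B3LYP-D3(BJ)/def2-SVP in the gas phase that comes to 64.4 kcal/mol. On the same geometries a second treatment yields a barrier in electronic energy above the minimum at the reactant end of the path at ωB97M-V/def2-TZVP//B3LYP-D3(BJ)/def2-SVP in the gas phase that comes to 62.5 kcal/mol.

B: Now go beyond the top. The things to watch are the closing of the small ring and what remains between C9 and the aldehyde carbon.

A: On the product side, 75% into the stretch of the path in which the bonds change, the electronic energy at B3LYP-D3(BJ)/def2-SVP in the gas phase stands at 48.2 kcal/mol above the minimum at the reactant end of the path; C9-C6 is 1.61 Å long (bond order 0.89), C1-C2 is 1.49 Å long (0.97), C9-C2 is 1.81 Å long (0.54).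

B: Is there any resting place between these points, a second hump?

A: The computed profile settles that: the path has a single stage.

B: Then the sequence question remains. Take the two new bonds against each other.

A: Along the path C1-C2 changes before C9-C6.

B: And the ring closure against the bond that C2 gives up?

A: There, along the path C9-C6 changes before C9-C2.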